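The forecaster could see the two drawn molecules, the bonds that change, and what was asked. It could see no energy, no length and no bond order from the calculation. What the drawing shows is this: partner A is `CC[C:7]#[N+:4][O-:9]`, which bears N4, C7 and O9, and partner B is `CO/[CH:3]=[CH:1]/C=O`, which bears C1 and C3. The reaction as a whole is `CC[C:7]#[N+:4][O-:9].CO/[CH:3]=[CH:1]/C=O>>CC[C:7]1=[N:4][O:9][C@H:1](C=O)[C@H:3]1OC`.

What must happen can be read off the structures. C7-C3 forms and O9-C1 forms, and the product `CC[C:7]1=[N:4][O:9][C@H:1](C=O)[C@H:3]1OC` contains a ring of five atoms. No bond breaks. C3 bears the methoxy group, and C1 bears the aldehyde group.

How would the two forming bonds look at the saddle point? The forecaster reasoned, mistakenly, that the methoxy group pushes electron density toward C3 and that the aldehyde group pulls it away from C1; in fact the two groups make C1 the electron-rich end of the alkene and C3 the electron-poor end. It thought of C7 as the electrophilic end of its molecule and of O9 as the nucleophilic end. From this pairing the forecaster expected the carbon-carbon contact to be the shorter of the two, and it expected the carbon-oxygen contact to remain long.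

How high would the barrier be? The forecaster assumed that the electronic part would be small for this pair of molecules. It expected that ordering two molecules into a cyclic array would add a further cost in free energy, even counted from the complex.

Where on the path would the saddle point lie? The forecaster inferred from the uneven bond formation and from its guessed barrier that the transition state should be central.

Now the geometry. The optimised saddle point, in which the reacting atoms form a ring of five atoms, shows a C7-C3 distance of 2.00 Å at the transition state. On that carbon-carbon contact, the forecast of 2.15 Å for C7-C3 is 0.15 Å longer than the calculated value and counts as a hit.

The second contact is the one to oxygen. The same structure has an O9-C1 distance of 2.35 Å. The forecast of 2.50 Å for O9-C1 is 0.15 Å longer than the calculated value and counts as a hit.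

Next comes the height of the climb, and for that a convention is needed: unless something else is named, an energy here is a free energy (harmonic, 1 M) at ωB97M-V/def2-TZVP on geometries from B3LYP-D3(BJ)/def2-SVP in the gas phase, and a barrier is counted from the complex of the two partners. With this settled, the calculation arrives at a barrier in free energy (harmonic, 1 M) above the complex of the two partners at ωB97M-V/def2-TZVP//B3LYP-D3(BJ)/def2-SVP in the gas phase that comes to 24.6 kcal/mol. For the energy, then, the blind forecast of 22.0 kcal/mol for the barrier in free energy (harmonic, 1 M) above the complex of the two partners at ωB97M-V/def2-TZVP//B3LYP-D3(BJ)/def2-SVP in the gas phase lies 2.6 kcal/mol under the calculated value.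

What remains is how far the bonds have come at the saddle point. A word on terms: by bond order is meant the Wiberg bond order in the IAO basis, by charge the IAO charge, at B3LYP-D3(BJ)/def2-SVP. In these terms C7-C3 has covered 42% of the way to its product bond order at the transition state, and O9-C1 has covered 22% of the way to its product bond order. Over the pair, the two forming bonds have made 32% of their change in bond order on average. As to the place of the saddle point on the path, the blind forecast that the transition state would be central does not hold: the saddle point is early.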